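Start with the bond to be made and the bond to be broken: in this reaction, `CCC(=O)c1cccc[c:1]1[O:2]/[C:4](C)=[N:3]/C>>CCC(=O)c1cccc[c:1]1[N:3](C)[C:4](C)=[O:2]`, C1-N3 forms and C1-O2 breaks. What does the reactant hold? It has a benzene ring with two neighbouring substituents: a propanoyl group on one carbon and, on the adjacent carbon C1, the oxygen O2. Follow the chain outward from C1: you reach O2, then C4, then N3. C4 carries a methyl group and a double bond to N3, and N3 carries a methyl group of its own. The reactant is an aryl imidate, and the nitrogen that has to reach C1 belongs to the same molecule.

What has to happen? The aryl ring leaves O2 and ends up on N3, so C1-O2 breaks and C1-N3 forms. Now look at the bonds that answer to this. O2 keeps C4 as its one partner, and O2-C4 rises to a double bond. N3 takes on C1 as a new partner, and C4-N3 drops to a single bond. Count the bonds at N3 in the product: three single bonds, to C1, C4 and the methyl carbon. The product is a tertiary amide.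

What stays untouched? The propanoyl group keeps its carbonyl, and the two methyl groups stay on C4 and N3. Does either structure carry a formal charge? No, both are neutral. All of these changes belong to one step, with one saddle point between the two minima. How high is that saddle point?

Energies are electronic, at B3LYP-D3(BJ)/def2-SVP; the barrier is counted from the minimum at the reactant end of the path; each number in a solvent rests on single points at the gas-phase geometries and is set against the gas phase; 0.5 kcal/mol or less counts as about the same. For the passage of the aryl ring from O2 to N3, the calculation gives a barrier of 32.1 kcal/mol in the gas phase. Acetonitrile lowers the barrier by 0.7 kcal/mol in the conductor-like model and lowers it by 1.1 kcal/mol in SMD. Toluene lowers the barrier by 0.4 kcal/mol in the conductor-like model and lowers it by 0.9 kcal/mol in SMD: the first counts as about the same as in the gas phase. Between the two solvents in the conductor-like model the barrier differs by 0.3 kcal/mol, which counts as about the same. Charges are IAO charges. The labelled atoms are the ring carbon C1, the oxygen O2, the nitrogen N3 and the carbon C4 as drawn, and the bonds that change at them are C1-N3, C1-O2, O2-C4 and C4-N3. The labelled atoms bear about as much charge, whatever its sign, at the transition state as at the reactant end of the path. Take 100 steps computed alike whose labelled atoms bear about as much charge, signs aside, at the transition state: acetonitrile in the conductor-like model lowers the barrier in 46 of them, leaves it about the same in 36 and raises it in 18; this step is among the 46 with the lower barrier; in SMD acetonitrile lowers this step's barrier.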